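What does "the barrier" mean for the step `CC[N+:4](=[CH2:8])[O-:1].Fc1cc(F)cc([C:6]#[CH:5])c1>>CC[N:4]1[CH2:8][CH:5]=[C:6](c2cc(F)cc(F)c2)[O:1]1`, and which numbers can be quoted for one and the same saddle point? Two bonds have to be made, C8-C5 and O1-C6, and nothing has to be broken outright. C8 is the methylene end of `[CH2:8]=[N+:4]([O-:1])CC`, double-bonded to the positively charged N4, which also carries the ethyl group and the negatively charged O1. In `[CH:5]#[C:6]c1cc(F)cc(F)c1`, C5 is the terminal alkyne carbon with its hydrogen, and C6 bears the difluorophenyl ring. C8-N4 drops to a single bond. C5-C6 is drawn triple on the left and double on the right. The product ring holds five atoms, N4, C8, C5, C6 and O1, and it carries no formal charges. The step drawn here, read from left to right, is a 1,3-dipolar cycloaddition of a nitrone to an alkyne.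

Several questions stay open about the saddle point that joins the two ends. From which minimum is its height counted? How far does that height move when the structures are kept and the method for the energy is changed? What happens to it once a continuum surrounds the molecules? And where does the step end up in energy?

One convention comes before any number: unless something else is named, an energy here is an electronic energy at ωB97M-V/def2-TZVP on geometries from B3LYP-D3(BJ)/def2-SVP in the gas phase and a barrier is counted from the separated molecules. The saddle point has a barrier of 11.8 kcal/mol above the separated molecules, in electronic energy at ωB97M-V/def2-TZVP//B3LYP-D3(BJ)/def2-SVP in the gas phase.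

The separated molecules are one starting point. The two partners also meet in a complex, the minimum at the reactant end of the path, and that minimum is a starting point of its own. The computed climb comes to a barrier of 17.1 kcal/mol above the complex of the two partners, in electronic energy at ωB97M-V/def2-TZVP//B3LYP-D3(BJ)/def2-SVP in the gas phase.

How far apart do the two zeros lie for the method that supplied the structures? Counted from the complex of the two partners the barrier in electronic energy at B3LYP-D3(BJ)/def2-SVP in the gas phase is 7.6 kcal/mol higher than counted from the separated molecules. The depth of the complex is no sharp number here: in a double-zeta basis close partners borrow each other's basis functions, and that lowers both the complex and the transition state by a few kcal/mol against the separated molecules.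

Next the structures stay as they are and only the method for the energy changes. Keeping the structures of the saddle point and of the minima on both sides as B3LYP-D3(BJ)/def2-SVP gave them, the barrier in electronic energy above the separated molecules in the gas phase is 6.1 kcal/mol at B3LYP-D3(BJ)/def2-SVP, 8.5 kcal/mol at M06-2X/6-31G(d), 8.9 kcal/mol at ωB97X-D/def2-SVP, 13.2 kcal/mol at ωB97X-D/def2-TZVP and 11.8 kcal/mol at ωB97M-V/def2-TZVP. Three shifts can be read against the method that produced the geometries. With B3LYP-D3(BJ)/def2-SVP as the reference, M06-2X/6-31G(d)//B3LYP-D3(BJ)/def2-SVP gives a barrier, counted from the separated molecules, that is 2.4 kcal/mol higher, in electronic energy in the gas phase. In the same way, with B3LYP-D3(BJ)/def2-SVP as the reference, ωB97X-D/def2-SVP//B3LYP-D3(BJ)/def2-SVP gives a barrier, counted from the separated molecules, that is 2.8 kcal/mol higher, in electronic energy in the gas phase. Then, with B3LYP-D3(BJ)/def2-SVP as the reference, ωB97X-D/def2-TZVP//B3LYP-D3(BJ)/def2-SVP gives a barrier, counted from the separated molecules, that is 7.1 kcal/mol higher, in electronic energy in the gas phase.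

The medium comes last, with two solvents and two continuum models for each. For the first solvent, the barrier, counted from the separated molecules, rises by 2.8 kcal/mol on the way from the gas phase into a conductor-like polarizable continuum model of acetonitrile, at B3LYP-D3(BJ)/def2-SVP, in electronic energy, and the barrier, counted from the separated molecules, rises by 1.9 kcal/mol on the way from the gas phase into the SMD (solvation model based on density) continuum model of acetonitrile, at B3LYP-D3(BJ)/def2-SVP, in electronic energy. For the second, the barrier, counted from the separated molecules, rises by 1.6 kcal/mol on the way from the gas phase into a conductor-like polarizable continuum model of toluene, at B3LYP-D3(BJ)/def2-SVP, in electronic energy, and the barrier, counted from the separated molecules, rises by 1.3 kcal/mol on the way from the gas phase into the SMD (solvation model based on density) continuum model of toluene, at B3LYP-D3(BJ)/def2-SVP, in electronic energy.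

Where does the step lead? The step shows a reaction energy of -43.7 kcal/mol between the minima at the two ends of the path, in electronic energy at B3LYP-D3(BJ)/def2-SVP in the gas phase. The calculation gives a reaction energy of -46.0 kcal/mol between the minima at the two ends of the path, in electronic energy at ωB97M-V/def2-TZVP//B3LYP-D3(BJ)/def2-SVP in the gas phase.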